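Student: how close can somebody come to the saddle point of this ring fragmentation with nothing but the drawn structures to go on?

Let me begin with what the forecaster could see, and what stayed hidden. It had the reaction as drawn, `C[CH:2]1O[CH2:9][NH:3][NH:5][CH:4]1C>>[H]/[N:3]=[NH+:5]/[CH-:4]C.C[C@@H:2]1O[CH2:9]1`, the list of bonds that change, and the method and medium of the calculation. It saw no energy, no distance and no bond order.

Read the drawing yourself before anything else. The reactant `C[CH:4]1[NH:5][NH:3][CH2:9]O[CH:2]1C` is a six-membered ring that holds one oxygen and two neighbouring nitrogens. The ring oxygen is bonded to both C2 and C9. On the product side C2-C9 forms, so a three-membered ring of C2, the oxygen and C9 closes, and this is `C[C@H:2]1[CH2:9]O1`. C2-C4 breaks and C9-N3 breaks, so the chain of N3, N5 and C4 is set loose as `[H]/[N:3]=[NH+:5]/[CH-:4]C`, drawn with a positive charge on N5 and a negative charge on C4. The reacting atoms C2, C9, N3, N5 and C4 make up a ring of five atoms at the saddle point.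

Now the reasoning of the forecaster. The forecaster reasoned that two single bonds are given up while only one new bond is made. It reasoned that the new bond closes a small ring that would cost energy. The forecaster argued that the charge-separated fragment would find nothing around it in the gas to stabilise it. The product side was therefore expected to lie high above the reactant, and the barrier was expected to be high as well. From this the forecaster concluded that the saddle point should look much like the products. It expected a stretched C2-C9 contact there that would already be closing, and it expected C9-N3 to be mostly severed.

Next to that stands the calculation, beginning with the geometry. The saddle point has 1.88 Å for C2-C9 and 2.21 Å for C2-C4 and 2.18 Å for C9-N3 at the transition state. A word on definitions is needed for the bond orders: the charges are IAO charges and the bond orders are of Wiberg's kind, in the IAO basis, at B3LYP-D3(BJ)/def2-SVP on the data set's geometries. The calculation gives C2-C9 with a bond order of 0.51 at the transition state, C2-C4 with a bond order of 0.39 and C9-N3 with a bond order of 0.42. The two bonds inside the departing chain also respond, and the calculation gives C4-N5 with a bond order of 1.30 and N5-N3 with a bond order of 1.22. On how far the changes have come: the three forming and breaking bonds have made 57% of their change in bond order on average.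

For the energies a convention is needed: barriers are counted from the reactant as the data set optimised it on its own; unless something else is named they are given in electronic energy, in the gas phase, at B3LYP-D3/TZVP. The energies are the RGD1 data set's own, at B3LYP-D3/TZVP; the set assigned the saddle point to this reaction with a trained classifier and reports no path followed from it at a DFT level; bond orders and charges are ours, at B3LYP-D3(BJ)/def2-SVP on the data set's geometries. The calculation gives a 104.3 kcal/mol barrier in electronic energy at B3LYP-D3/TZVP in the gas phase (above the reactant as the data set optimised it on its own). For the balance between the two sides it gives a reaction energy of 53.3 kcal/mol in electronic energy at B3LYP-D3/TZVP in the gas phase (between the molecules of the two sides, each as the data set optimised it on its own). For the way back it gives a reverse barrier of 51.0 kcal/mol in electronic energy at B3LYP-D3/TZVP in the gas phase (above the separate products, each as the data set optimised it on its own).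

That leaves the verdicts, item by item. On the height of the barrier: the blind forecast of 66.0 kcal/mol for the barrier in electronic energy at B3LYP-D3/TZVP in the gas phase (above the reactant as the data set optimised it on its own) came out 38.3 kcal/mol too low. On the look of the saddle point: the blind forecast that the transition state would be late does not hold: this is a central transition state. On the carbon-carbon contact: the blind forecast of 2.05 Å for C2-C9 at the transition state came out 0.17 Å too long. On the carbon-nitrogen distance: the forecast of 2.10 Å for C9-N3 came out 0.08 Å too short, which counts as a hit.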